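Here is what we have on the board: `O=Cc1[c:9](cccc1OCc1ccc(C(OC)=O)nc1)[O-:7].Fc1ccc([CH2:8][Br:6])cc1>>c1nc(C(OC)=O)ccc1COc1c(C=O)[c:9]([O:7][CH2:8]c2ccc(F)cc2)ccc1.[Br-:6]`. Let us read the left side group by group. O7 sits on the ring carbon C9 and carries the formal negative charge. The ring carbon next to C9 bears an aldehyde group, and the ring carbon beyond that bears an ether oxygen, whose methylene links it to a pyridine ring with a methyl ester on it. In the other partner, C8 is a methylene carbon that holds Br6 and a benzene ring, with fluorine para to C8 on that ring.

In kind, the step is a substitution of halide by an aryloxide. As drawn, two bonds change: O7-C8 forms and C8-Br6 breaks. In the product, O7 is bonded to C8 and the bromine is a bromide ion.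

That leaves us with several open questions. How long are these two bonds at the saddle point? How far has each one changed there? Which partner gives electrons? How high is the step?

For scale, we write down C8-Br6 measuring 1.98 Å at the start of the path, and beside it O7-C8 measuring 1.44 Å in the path's last minimum. Now we turn to the saddle point, where the optimised structure shows lengths of 1.99 Å for O7-C8 and 2.57 Å for C8-Br6 at the transition state.

How far has each bond changed in that structure? Here Wiberg bond orders and charges come from GFN2-xTB. The two reacting bonds show an O7-C8 bond order of 0.34 at the transition state and a C8-Br6 bond order of 0.41. And what about the bond from O7 to the ring, drawn single on both sides? In the same structure we read a C9-O7 bond order of 1.31.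

Which partner gives electrons to the other? The substrate has given up charge at the saddle point, and the fluorobenzyl bromide has taken up charge at the transition state.

That brings us to the height of the step. The energies and structures were obtained with OrbMol v2 (a neural network potential). For the energy, barriers count from the partners' complex, as gas-phase electronic energy, except where stated. The calculation yields a barrier of 17.7 kcal/mol. The path began from one starting conformer. The potential was fitted to ωB97M-V with def2-TZVPD.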